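What bonds change in the step drawn here, and what barrier does the calculation give for it?

Read off the drawn reaction `C[C:8]#[N+:9][N-:1][C:3](c1cc(F)cc(F)c1)=[O:4]>>C[c:8]1[n:9][n:1][c:3](-c2cc(F)cc(F)c2)[o:4]1`, a methyl group sits on C8 and a phenyl ring with two fluorine atoms sits on C3. As drawn, from left to right, this step is a ring closure of an N-acyl nitrile imine to a 1,3,4-oxadiazole.

The reactant is an open chain whose reacting atoms run C8, N9, N1, C3, O4, in that order. C8 has two neighbours, the methyl carbon and N9, and is joined to N9 by a triple bond. N9 bears a formal positive charge. N1 bears a formal negative charge and is joined to N9 and to C3 by single bonds as drawn. C3 is a carbonyl carbon: it holds O4 by a double bond, and its remaining bond goes to the fluorinated phenyl ring. The two fluorine atoms stand meta to the ring carbon attached to C3, and their bonds take no part in this step. O4 is terminal and is bonded to C3 alone. C8 and O4 are thus the two ends of the chain.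

One bond forms: C8-O4, the new bond that joins these two ends. Three others change order, and none breaks. C8-N9, a triple bond in the reactant, becomes a ring bond. C3-O4 drops to a single bond. N1-C3 gains double-bond character.

The product is a neutral five-membered ring with no formal charges. In it, O4 has C8 and C3 as its two neighbours, C8 bears the methyl group, and C3 bears the fluorinated phenyl ring.

Gas phase, electronic energies, barriers from the reactant at its lowest located minimum; the geometries come from B3LYP-D3(BJ)/def2-SVP. Between B3LYP-D3(BJ)/def2-SVP and B3LYP-D3(BJ)/def2-TZVP this step's barrier moves by -0.7 kcal/mol: from 7.2 kcal/mol to 6.5 kcal/mol. The 97 steps of its class computed alike show -0.2 kcal/mol in the median for that change, eight of ten between -0.9 kcal/mol and -0.1 kcal/mol: this step lies inside that span. The class's median move, -0.2 kcal/mol, is small: what counts on a next step of this class computed alike is the allowance: the barrier at B3LYP-D3(BJ)/def2-SVP with the median added came within 0.7 kcal/mol of the barrier at B3LYP-D3(BJ)/def2-TZVP in eight of ten or more of these steps. For this step too the sum came within the allowance: 7.0 kcal/mol, 0.5 kcal/mol from its barrier at B3LYP-D3(BJ)/def2-TZVP; without the median added the miss is 0.7 kcal/mol; this step is itself among the 97 steps counted.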